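For the cycloaddition `Br[C:7]#[N+:5][O-:6].O=C(OCc1ccccc1)[CH:3]=[CH2:1]>>O=C(OCc1ccccc1)[C@H:3]1[O:6][N:5]=[C:7](Br)[CH2:1]1` and its three relatives, which differ only in the group on the ester oxygen, how high is the barrier, and which other quantity changes from member to member along with it?

The answer starts at the reacting atoms, with the benzyl member as the example. In the dipole `Br[C:7]#[N+:5][O-:6]` the carbon C7 bears the bromine and is triply bonded to N5, and N5 carries O6; the formal positive charge sits on N5 and the formal negative charge on O6. In the alkene `O=C(OCc1ccccc1)[CH:3]=[CH2:1]` the carbon C1 is a bare methylene end with two hydrogens, and its neighbour C3 bears one hydrogen and the carbonyl carbon of the ester group. So the bromine stands on one reacting atom and the ester group on another. Two bonds form, C7-C1 and O6-C3. C1-C3 drops to a single bond. The product `O=C(OCc1ccccc1)[C@@H:3]1[CH2:1][C:7](Br)=[N:5][O:6]1` holds a ring of five atoms: O6, N5, C7, C1 and C3. In that ring C7 keeps its bromine and stands doubly bonded to N5, O6 stays bonded to N5, and C3 keeps the ester group. The reacting atoms likewise form a ring of five atoms at the transition state.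

What differs lies away from these atoms. The dipole is the same throughout. The varied group sits on the single-bonded oxygen of the ester, that oxygen is joined to the carbonyl carbon, and the carbonyl carbon is joined to C3. No atom of the varied group is a reacting atom. Beside the benzyl ester stand `C=CC(=O)OC(C)C` for the isopropyl member, `C=CCOC(=O)C=C` for the allyl member and `C=CC(=O)OCC#N` for the cyanomethyl member. As drawn, three members fall together: in the benzyl, allyl and cyanomethyl members the ester oxygen is bonded to a methylene carbon, and that carbon bears a phenyl ring, a vinyl group or a cyano group. The isopropyl member stands apart, with its ester oxygen on a carbon that bears two methyl groups and one hydrogen.

From the structures alone, a forecaster set out an order. The forecaster reasoned that the ordering should follow how strongly each alkoxy group lets the ester pull electron density out of the double bond. The forecaster argued that a more electron-poor alkene would react through a cheaper transition state. The forecaster expected that the cyanomethyl member would have the lowest barrier, because its cyano group should reduce the lone-pair donation of the oxygen into the carbonyl. The benzyl member should come next, with a mild pull through its phenyl ring. The allyl member should stand just above it, as nearly a plain primary alkyl with a slight pull from the vinyl group. The forecaster judged that the branched isopropyl group would release electrons, and that this member would show the highest barrier.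

The calculation now takes over, and unless the sentence names something else, read every energy as electronic energy at ωB97M-V/def2-TZVP on geometries from B3LYP-D3(BJ)/def2-SVP in the gas phase and every barrier as measured from the separated molecules. As to the four barriers, the blind forecast that the barriers would rise in the order the cyanomethyl member, the benzyl member, the allyl member and the isopropyl member stays open: the calculation does not settle it: in rising order of the barrier in electronic energy above the separated molecules at ωB97M-V/def2-TZVP//B3LYP-D3(BJ)/def2-SVP in the gas phase: the allyl member, 7.1 kcal/mol, and the cyanomethyl member, 7.1 kcal/mol, and the benzyl member, 7.7 kcal/mol, and the isopropyl member, 7.7 kcal/mol, about the same. Across the members the calculation has a range of 0.6 kcal/mol between the lowest and the highest value of the barrier in electronic energy above the separated molecules at ωB97M-V/def2-TZVP//B3LYP-D3(BJ)/def2-SVP in the gas phase in the series.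

The reaction energy is the first quantity to set beside these barriers. Every member closes the same ring through the same two new bonds. In rising order of the reaction energy in electronic energy between the separate, relaxed molecules of the two sides at ωB97M-V/def2-TZVP//B3LYP-D3(BJ)/def2-SVP in the gas phase: the allyl member, -55.6 kcal/mol, and the isopropyl member, -55.2 kcal/mol, and the benzyl member, -55.1 kcal/mol, about the same; the cyanomethyl member, -54.0 kcal/mol.

Next comes the geometry at the saddle point, where the two bonds in the making are the ones to read. The benzyl ester reaches lengths of 2.23 Å for C7-C1 and 2.45 Å for O6-C3 at the transition state of the benzyl member. The isopropyl ester has lengths of 2.23 Å for C7-C1 and 2.46 Å for O6-C3 at the transition state of the isopropyl member. For the allyl ester the optimised structure holds lengths of 2.23 Å for C7-C1 and 2.45 Å for O6-C3 at the transition state of the allyl member. The cyanomethyl ester comes with lengths of 2.21 Å for C7-C1 and 2.45 Å for O6-C3 at the transition state of the cyanomethyl member.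

Distances can be joined by a second measure of progress, and bond orders are Wiberg bond orders in the IAO basis, at B3LYP-D3(BJ)/def2-SVP. On average the two forming bonds stand at 22% of their change in bond order at the transition state of the benzyl member, and on average the two forming bonds stand at 22% of their change in bond order at the transition state of the isopropyl member. On average the two forming bonds stand at 22% of their change in bond order at the transition state of the allyl member, and on average the two forming bonds stand at 23% of their change in bond order at the transition state of the cyanomethyl member. On the position along the path, the transition state is early in all four members.

A last quantity is how evenly the two bonds change. The benzyl ester has a synchronicity of 0.79 at the transition state of the benzyl member, and the isopropyl ester has a synchronicity of 0.79 at the transition state of the isopropyl member. The remaining pair shows a synchronicity of 0.79 at the transition state of the allyl member, and beside it a synchronicity of 0.77 at the transition state of the cyanomethyl member.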